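Two bonds have to be made in `C[N:4]=[N+:1]=[N-:5].CCC[C:7]#[C:8]C>>CCC[c:7]1[n:4](C)[n:1][n:5][c:8]1C`: N4-C7 and N5-C8. Neither N4-N1 nor N1-N5 is cut in the drawing, and C7-C8 stays as a bond between the two carbons. In the azide, N4 bears the methyl group, N1 stands in the middle with a formal positive charge, and N5 is the terminal nitrogen with a formal negative charge. In the alkyne, C7 carries the propyl chain and C8 a methyl group. N4 therefore joins the propyl-bearing carbon, and N5 joins the methyl-bearing carbon. Each new bond links one end of the azide chain to one carbon of the alkyne. N4 and N5 are separated by N1, whereas C7 and C8 are directly bonded to each other. The azide brings three nitrogens in a row, the alkyne brings two carbons, and the new ring takes all five: C7, N4, N1, N5 and C8. The methyl group on N4, the propyl chain on C7 and the methyl group on C8 stay outside that ring, while N1 and N5 carry no substituent. The step drawn here, read from left to right, is a 1,3-dipolar cycloaddition of an azide to an alkyne.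

The drawing settles the connectivity; how high the path climbs, where on it the transition state lies and what energy separates its two ends have to come from the calculation. Energies are given in electronic energy at B3LYP-D3(BJ)/def2-SVP in the gas phase and a barrier is counted from the complex of the two partners, unless something else is named. The bond orders are of Wiberg's kind, in the IAO basis. Attention goes to N4-C7 and N5-C8: once 25% of the stretch of the path in which the bonds change lies behind, the electronic energy at B3LYP-D3(BJ)/def2-SVP in the gas phase has come to 22.4 kcal/mol above the complex of the two partners; N4-C7 measures 2.26 Å (bond order 0.22), N5-C8 measures 2.20 Å (0.26). How high is the barrier? The calculation gives a barrier of 22.6 kcal/mol above the complex of the two partners, in electronic energy at B3LYP-D3(BJ)/def2-SVP in the gas phase. Beside it stands a barrier of 26.5 kcal/mol above the complex of the two partners, in electronic energy at ωB97M-V/def2-TZVP//B3LYP-D3(BJ)/def2-SVP in the gas phase. Where does the transition state lie? 29% of the stretch of the path in which the bonds change lies before the transition state. And how far have the two forming bonds come there? Early or late is judged here by the bond orders: on average the two forming bonds have come 21% of their way at the transition state (early under 40%, late over 60%), which makes it early; the place on the way, in per cent of the stretch, is a second measure. Along the path the bonds change in one stage.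

Then the bonds to read are again N4-C7 and N5-C8: once 74% of the stretch of the path in which the bonds change lies behind, the electronic energy at B3LYP-D3(BJ)/def2-SVP in the gas phase has come to 14.9 kcal/mol below the complex of the two partners; N4-C7 measures 1.77 Å (bond order 0.86), N5-C8 measures 1.56 Å (1.02). At 74% of that stretch the path is not yet at its end: the energy there lies 51.6 kcal/mol above the minimum at the product end of the path. The step has a reaction energy of -66.5 kcal/mol between the minima at the two ends of the path, in electronic energy at B3LYP-D3(BJ)/def2-SVP in the gas phase.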